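`c1([n:5][c:11](-[c:7]2[cH:3]cc(cc2)F)[c:1]([n:2]1[CH2:4]OC)-[c:8]1[n:10]cnc2[nH]c[n:9][c:6]12)-c1ccccc1`

The part that moves is the bond C1-C8, which joins a five-membered ring holding N2, N5 and C11 to the six-membered ring of a fused pair holding C6 and N10. The five-membered ring carries a methoxymethyl group on N2, a phenyl group on the carbon between N2 and N5, and a fluorophenyl group on C11, while the second ring of the fused pair, also five-membered, holds N9. `c1([n:5][c:11](-[c:7]2[cH:3]cc(cc2)F)[c:1]([n:2]1[CH2:4]OC)-[c:8]1[n:10]cnc2[nH]c[n:9][c:6]12)-c1ccccc1` What happens here is a biaryl-type turn through the plane. Around C1-C8, C6 belongs to a fused ring, N10 is bare, N2 bears a methylene carbon and C11 bears an aryl ring. Behind both energies and geometries stands OrbMol v2, which is a neural network potential.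

The forecaster began with the flanks of the bond, neither of which carries a small hydrogen, and judged the flat form crowded, though not severely. On one edge it took the methoxymethyl group on N2 against N10 to be a soft contact, for the methylene could turn its hydrogens around the lone pair of N10 and the ether arm could swing out of plane. On the other edge it placed the harder contact, with the upright fluorophenyl ring on C11 pressing its face and ipso carbon against the lone pair of N9, and it reasoned that this contact would dominate the barrier. It counted as relief the outward splay of substituents on the five-membered ring, the way the fused five-membered ring pulls N9 back, and bending at C1 and C8 with a small residual twist. Conjugation between the rings seemed to it too weak to offset the crowding. It therefore pictured a start twisted a little beyond halfway to perpendicular and a moderate barrier, well below that of a truly locked biaryl.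

The calculated geometry comes first. In the flat form N2 lines up with N10, and C11 with C6. The twist of one ring against the other goes from about 45° at the outset to 4° at the top and to about 45° at the finish. The guess for the twist at the start, 54°, lay about 9° too wide. The dihedral angle N2-C1-C8-C6 measures 175° at the top. The contacts along the path come next. Where N2 passes N10, the nearest approach is H4···N10 at 2.16 Å. Where C11 passes C6, C7···N9 closes to 2.86 Å at the top. The remaining coordinates complete the geometry. The angle C1-C8-C6 runs from 122° through 127° at the top to 121°. At the outset C1-C8 is 1.46 Å, at the top 1.47 Å, at the finish 1.47 Å. A turn about C11-C7 comes with the motion. The potential stands in for ωB97M-V with def2-TZVPD.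

What does the turn cost? Values are gas-phase electronic energy, measured from the starting form. The calculated path gives a barrier of 7.6 kcal/mol. The path began from one starting conformer. On the barrier the forecaster offered 11.0 kcal/mol, which is 3.4 kcal/mol too high. The same profile gives 6.2 kcal/mol for the reverse step. Counted from the start, the final form is 1.4 kcal/mol higher. The passage with N2 facing C6 was not computed.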